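Every bond stays in place through the step discussed here, and the drawing at the outset and the drawing at the finish are alike; a single bond turns, and only the relation between the rings it joins is altered. The case sets molecule A, `c1ccc(cn1)S(=O)(=O)Nc1c(c(C#Cc2c[c:5]3[c:3](-[c:4]4[cH:2]ccc[c:6]4[Cl:7])[n:1][nH]c3nc2)c(F)cc1)F`, beside molecule B, `[cH:11]1[c:10]([c:13]([Cl:14])ccc1)-[c:12]1[n:8]c(nc2ccc(c[c:9]21)Cl)C(N1CCCC1)=O`. A neural network potential named OrbMol v2 supplied both geometries and energies. In both drawings a benzene ring bearing a chlorine hangs from a carbon of a fused ring system that contains nitrogen. Each shows a biaryl-type turn through the plane. At the moving part the receiving rings differ: C3 sits in a pyrazole ring fused to a pyridine ring, whereas C12 sits in a pyrimidine ring fused to a benzene ring. These molecules differ in more than the groups next to the axis. Molecule A carries an alkyne on its pyridine ring, leading to a benzene ring with fluorine atoms and a sulfonamide, which ends in a second pyridine ring; molecule B carries a chlorine on its fused benzene ring and an amide of pyrrolidine on its pyrimidine ring.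

To cross, the rings must pass through one plane, and the atoms on either side of the moving bond then meet in pairs, each pair holding one atom from each ring. Molecule A comes first. Of the four atoms beside the axis of molecule A, C6 bears a chlorine, C2 bears a hydrogen, C5 belongs to a fused ring and N1 is bare. The other nitrogen of its pyrazole ring bears a hydrogen and stands away from the moving bond. In the flat form of molecule A C6 lines up with N1, and C2 with C5. The twist about C4-C3 of molecule A moves from about 45° through 1° at the top to about 45°. On the edge where C6 of molecule A faces N1, the closest contact at the top is Cl7···N1 at 2.90 Å.

Molecule B offers the same pairing of edges. Around C10-C12 of molecule B, C9 belongs to a fused ring, N8 is bare, C13 bears a chlorine and C11 bears a hydrogen. Here the bare nitrogen is bonded to the ring carbon that carries the amide, and the fused carbon leads on to a ring carbon bearing a hydrogen. In the flat form of molecule B C13 lines up with N8, and C11 with C9. The angle between the two ring planes of molecule B reads 10° at the top, against about 80° at the outset and about 75° at the finish. Where C13 of molecule B passes N8, the nearest approach is Cl14···N8 at 2.78 Å.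

With both passages laid out, the energies can be read. Counting starts at the starting minimum, with gas-phase electronic energy. The calculation assigns a barrier of 3.9 kcal/mol for molecule A and a climb of 17.1 kcal/mol to the saddle point for molecule B. One starting conformer of each molecule was followed. The end minus the start of molecule A comes to 0.8 kcal/mol, and the two count as level. The end of molecule B lies 1.2 kcal/mol above the start. The potential imitates ωB97M-V/def2-TZVPD. Each energy here belongs to the path followed, from the outset through the top to the finish. Each molecule has a single computed saddle point here, and others may exist. Set side by side, the cases share the chlorine-bearing ring and the pairing of edges, and part company in the ring that holds the axis carbon and in the groups further out. From molecule A to molecule B the barrier goes up by 13.2 kcal/mol.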